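`C[C:7]1=[C:8](OC(F)(F)F)[C:9](=[O:4])[C:2](=[O:10])[O:1]1`

Two bonds have to break in this step, O1-C2 and C2-C9, and the reaction as drawn is `C[C:7]1=[C:8](OC(F)(F)F)[C:9](=[O:4])[C:2](=[O:10])[O:1]1>>C[C:7]([C:8](OC(F)(F)F)=[C:9]=[O:4])=[O:1].[C-:2]#[O+:10]`. As drawn, from left to right, this step is a loss of carbon monoxide from a furan-2,3-dione to an alpha-oxoketene. The reactant is a five-membered ring. It carries a methyl group on C7 and a trifluoromethoxy group on C8. When O1-C2 breaks and C2-C9 breaks, C2 leaves with O10 as carbon monoxide, and the ring is open. In the open chain, O1-C7 rises to a double bond, C9-C8 rises to a double bond, and C8-C7 drops to a single bond, while in the carbon monoxide C2-O10 rises to a triple bond. C9, still joined to O4, becomes the ketene carbon.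

What stands between the ring and these two fragments? How high is the saddle point, and does its height depend on the kind of energy in which it is quoted? From which minimum does the count start?

For all that follows, energies are given in electronic energy at ωB97M-V/def2-TZVP//B3LYP-D3(BJ)/def2-SVP in the gas phase, unless something else is named, and a barrier is counted from the reactant at its lowest located minimum. The calculation arrives at a barrier of 29.4 kcal/mol in electronic energy above the reactant at its lowest located minimum at ωB97M-V/def2-TZVP//B3LYP-D3(BJ)/def2-SVP in the gas phase. That is the bare electronic figure, and the other kinds of energy can now be taken one at a time. With zero-point energy included, the saddle point has a barrier of 26.5 kcal/mol in electronic energy with zero-point energy above the reactant at its lowest located minimum at ωB97M-V/def2-TZVP//B3LYP-D3(BJ)/def2-SVP in the gas phase. The enthalpy of activation is the difference in enthalpy between the transition state and the reactant. For this ring the calculation yields a barrier of 27.2 kcal/mol in enthalpy above the reactant at its lowest located minimum at ωB97M-V/def2-TZVP//B3LYP-D3(BJ)/def2-SVP in the gas phase.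

Free energy is the next kind to place. The saddle point then has a barrier of 25.6 kcal/mol in free energy (harmonic, 1 atm) above the reactant at its lowest located minimum at ωB97M-V/def2-TZVP//B3LYP-D3(BJ)/def2-SVP in the gas phase. The treatment of the low modes comes next. Here the calculation reports a barrier of 25.7 kcal/mol in free energy (low modes after Grimme, 1 atm) above the reactant at its lowest located minimum at ωB97M-V/def2-TZVP//B3LYP-D3(BJ)/def2-SVP in the gas phase. The standard state is the remaining term to vary. Under the other standard state, the harmonic route ends at a barrier of 25.6 kcal/mol in free energy (harmonic, 1 M) above the reactant at its lowest located minimum at ωB97M-V/def2-TZVP//B3LYP-D3(BJ)/def2-SVP in the gas phase. The low-mode route ends at a barrier of 25.7 kcal/mol in free energy (low modes after Grimme, 1 M) above the reactant at its lowest located minimum at ωB97M-V/def2-TZVP//B3LYP-D3(BJ)/def2-SVP in the gas phase.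

One molecule enters this step, and the count begins at that molecule. The minimum at the reactant end of the path serves as a starting point of its own. That count comes to a barrier of 29.4 kcal/mol in electronic energy above the minimum at the reactant end of the path at ωB97M-V/def2-TZVP//B3LYP-D3(BJ)/def2-SVP in the gas phase.

Where does the step lead, once the saddle point is passed? The calculation has a reaction energy in electronic energy between the minima at the two ends of the path at B3LYP-D3(BJ)/def2-SVP in the gas phase that comes to 22.8 kcal/mol. It also has a reaction energy in electronic energy between the minima at the two ends of the path at ωB97M-V/def2-TZVP//B3LYP-D3(BJ)/def2-SVP in the gas phase that comes to 17.0 kcal/mol.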